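Which bonds are made and lost between the two sides of `O=[C:6]=[CH2:2].O=[C:1]=[CH:3]Cl>>O=[C:6]1[CH2:2][C:1](=O)[C@@H:3]1Cl`, and what reaction energy belongs to this step?

As drawn, from left to right, this step is a [2+2] cycloaddition of two ketenes to a cyclobutane-1,3-dione.

C2-C1 and C6-C3 are the two bonds to be made, and both are new on the product side. C2-C6 drops to a single bond, and C3-C1 drops to a single bond. The left side holds two molecules: `O=[C:6]=[CH2:2]`, the unsubstituted ketene, in which C6 is the central carbon and C2 the methylene end, and `O=[C:1]=[CH:3]Cl`, in which C1 is the central carbon and C3 the end that bears the chlorine. The right side holds one molecule, `O=[C:6]1[CH2:2][C:1](=O)[C@@H:3]1Cl`. Its ring has four carbon atoms, two of which are carbonyl carbons. Each new bond joins the central carbon of one ketene to the end carbon of the other. The chlorine on C3 is the one atom at a reacting carbon that is neither hydrogen nor carbonyl oxygen, and C3 is drawn in the product with a stereo mark but is not a stereocentre, as its two ring branches differ only in their labels.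

Geometries, harmonic frequencies and energies are all computed at B3LYP-D3(BJ)/def2-SVP in the gas phase; the class is one in which two molecules become one; the two reaction energies told here are taken between the separate, relaxed molecules of the two sides, as the product side's energy less the reactant side's. This step's reaction energy is -29.1 kcal/mol in electronic energy and -25.0 kcal/mol with zero-point energy: a correction of +4.1 kcal/mol. Joining two molecules into one turns part of their free motion into vibrations; each vibration holds zero-point energy even at absolute zero, and the product side carries more of that energy. Leaving the class aside and counting all 22,029 computed steps in which two molecules become one, none larger than 28 non-hydrogen atoms, the correction has a median of +4.5 kcal/mol, and four in five lie between +3.4 kcal/mol and +5.6 kcal/mol; so a step of no known class is estimated by its electronic reaction energy plus 4.5 kcal/mol, with 1.1 kcal/mol as the margin. That count is mostly of cycloadditions, though, and a whole class of any kind can lie outside its margin. +3.4 kcal/mol is the median correction of 52 counted steps of this one class; four in five of them lie from +3.2 kcal/mol to +3.7 kcal/mol; this step's own correction lies over that range. With the class known, add 3.4 kcal/mol to a further step's electronic reaction energy to get the one with zero-point energy, with a margin of 0.3 kcal/mol, as far as that range reaches from the median; it is the correction's spread that the margin measures: how accurate the reaction energy is at this level is another matter. For this step the coarser estimate is -24.6 kcal/mol, the computed value -25.0 kcal/mol: 0.4 kcal/mol away, inside the coarser rule's margin of 1.1 kcal/mol. The class's rule, worked likewise: -29.1 kcal/mol plus 3.4 kcal/mol gives -25.7 kcal/mol, 0.7 kcal/mol from the computed -25.0 kcal/mol, outside the class's margin of 0.3 kcal/mol; on this step the rule by the count of molecules is the closer of the two.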